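Start at the reactant end of the path, with every bond still as drawn, where there is one molecule, `COc1ccc(-[c:9]2[n:6][s:5][c:2](=O)[o:7]2)cc1`. The whole change, with labels on the reacting atoms, is `COc1ccc(-[c:9]2[n:6][s:5][c:2](=O)[o:7]2)cc1>>COc1ccc([C:9]#[N+:6][S-:5])cc1.O=[C:2]=[O:7]`. The step drawn here, read from left to right, is a loss of carbon dioxide from a 1,3,4-oxathiazol-2-one to a nitrile sulfide.

Walk round the five-membered ring of the starting molecule. C9 carries the aryl group, a benzene ring with a methoxy group at the para position, and it is joined to N6 and to O7. N6 has no substituent and links C9 to S5. S5 has no substituent either and links N6 to C2. C2 carries the carbonyl oxygen outside the ring and links S5 to O7, and O7 closes the ring back to C9. So the ring holds two carbons, one bearing the aryl group and one bearing the carbonyl oxygen, with nitrogen and sulfur on one side between them and oxygen on the other.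

Two bonds of this ring break in the step. C9-O7 breaks, which takes the ring oxygen away from the carbon that bears the aryl group. S5-C2 breaks, which takes the carbonyl carbon away from the sulfur. The ring is then open in two places and comes apart into two molecules. One fragment holds C2, O7 and the carbonyl oxygen: that is carbon dioxide, `O=[C:2]=[O:7]`, in which C2-O7 rises to a double bond. The other fragment holds the aryl group, C9, N6 and S5: that is the nitrile sulfide `COc1ccc([C:9]#[N+:6][S-:5])cc1`, in which C9-N6 rises to a triple bond.

The link between N6 and S5 is drawn on both sides of the arrow, and so is the link from C9 to the benzene ring. The methoxy group stays para to C9, and the carbonyl oxygen stays on C2. The reactant as drawn has no formal charges, while the nitrile sulfide has a formal plus charge on N6 and a formal minus charge on S5.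

At B3LYP-D3(BJ)/def2-SVP in the gas phase: electronic energies, counted from the minimum at the reactant end of the path; a bond's progress is the share made of its change in Wiberg bond order between the path's two ends. 33.3 kcal/mol up to the saddle point, +8.5 kcal/mol from end to end of the path. The saddle point has C9-O7 at 2.06 Å (bond order 0.26) and S5-C2 at 2.17 Å (bond order 0.54). 61%: so far, on the mean, the two breaking bonds have come at the saddle point; over 44 steps of the class, computed alike, the median is 62%, and the middle eight tenths run from 61% to 63%: this step lies at the lower edge of that span. Cut in two at their median reaction energy, +8.6 kcal/mol, these steps part so: the less uphill half has its saddle points at a median of 62%, the other half at 62%: in this class the two halves do not part clearly; this step is of the less uphill half. Its class beside two others computed alike, in the order of their median reaction energies; each gives that median and the median of how far the bonds have come at the saddle points: a Diels-Alder reaction, 3,848 steps: -34.9 kcal/mol, 35%; a ring closure of an alpha-diazoimine to a 1,2,3-triazole, 54 steps: -22.4 kcal/mol, 20%; this step's class, 44 steps: +8.6 kcal/mol, 62%. In 100 of every 100 steps of this step's class the bond that stands in C9-O7's place is further along at the saddle point than the one in S5-C2's, in 0 the other way round; in 0 the two are level or no call can be made; in this step C9-O7 is the further along. On the same geometries the more reliable ωB97M-V/def2-TZVP gives this step a barrier of 40.4 kcal/mol. For steps of this kind ωB97M-V/def2-TZVP puts the reaction energy about 9 kcal/mol higher than B3LYP-D3(BJ)/def2-SVP does, which would make it about +18 kcal/mol for this step, though ωB97M-V may overshoot there. At ωB97M-V/def2-TZVP the median reaction energy for this step's class would be about +18 kcal/mol in place of +8.6 kcal/mol.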